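Reading the groups off the drawing, `C1CC1[CH2:9][OH:7].CC/[CH:1]=[N:4]/C>>C1CC1[CH:9]=[O:7].CC[CH2:1][NH:4]C`: C9 carries a cyclopropyl group, the hydroxyl oxygen O7 and two hydrogens, one of them the named H9. H7 is the hydroxyl hydrogen on O7. The partner has an ethyl group and one unnamed hydrogen on C1, a methyl group on N4, and a double bond joining C1 and N4. The molecule on the left is cyclopropylmethanol, a primary alcohol; the one on the right is the imine of propanal and methylamine. Two hydrogens change molecule in this step. H9 goes from carbon to carbon: H9-C9 breaks and H9-C1 forms. H7 goes from oxygen to nitrogen: O7-H7 breaks and H7-N4 forms. C9-O7 rises to a double bond, and C1-N4 drops to a single bond. New in the products: C9 is now an aldehyde carbon with one hydrogen, in cyclopropanecarbaldehyde, while C1 is a methylene carbon bearing the former H9 and N4 bears the former H7, in a secondary amine.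

Of this reaction's class 54 reactions are computed by us and summarised on a card (the numbers of one class's reactions, counted together); each is, as drawn, an uncatalysed transfer of two hydrogens from an alcohol to an imine; all of them pair an alkanol, a primary alcohol, or a secondary alcohol with a methyl group on the carbinol carbon, with an imine of formaldehyde, an N-methyl aldimine of another aldehyde or an imine of acetone; in all they have 7 to 11 non-hydrogen atoms. Electronic energies throughout, at ωB97M-V/def2-TZVP//B3LYP-D3(BJ)/def2-SVP in the gas phase; barriers are measured from the separated molecules. On the card the middle eight tenths of the barriers run from 28.1 kcal/mol to 31.3 kcal/mol, around a median of 29.4 kcal/mol. For a member left out, the estimate by the others' median lies 1.0 kcal/mol from its calculated barrier on the mean; it comes within two kcal/mol for 85% of the members. Without this reaction in the count the card's median, its estimate, is 29.5 kcal/mol. This reaction's own calculation finds a barrier of 29.2 kcal/mol. Among the card's barriers this one lies inside the span that holds eight of ten. The estimate came out 0.3 kcal/mol too high, a miss smaller than the card's mean error of 1.0 kcal/mol. At the saddle point, H9-C1 spans 1.51 Å to 1.54 Å over the card's middle eight tenths, is estimated at 1.53 Å and calculated at 1.54 Å; H7-N4 spans 1.10 Å to 1.16 Å over the card's middle eight tenths, is estimated at 1.14 Å and calculated at 1.15 Å; H9-C9 spans 1.26 Å to 1.29 Å over the card's middle eight tenths, is estimated at 1.28 Å and calculated at 1.27 Å; O7-H7 spans 1.32 Å to 1.47 Å over the card's middle eight tenths, is estimated at 1.38 Å and calculated at 1.36 Å.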